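Which bonds have to be made and broken, between which labelled atoms, in `O=C[C@@]1(Cl)C[C@@H:7]2[CH:9]=[CH:1][C@H:3]1[C:2](=O)[O:4]2>>O=[C:2]=[O:4].O=C[C@@]1(Cl)C[CH:7]=[CH:9][CH:1]=[CH:3]1`, and what stands on each side of the step?

The step drawn here, read from left to right, is a retro-Diels-Alder loss of carbon dioxide from the bicyclic adduct of a 2-pyrone and an alkene.

Two bonds break: C3-C2 and C7-O4. No new bond joins atoms that are separate in the reactant. The reactant `O=C[C@@]1(Cl)C[C@@H:7]2[CH:9]=[CH:1][C@H:3]1[C:2](=O)[O:4]2` is a bicycle built on a six-membered carbon ring. C3 and C7 are its bridgeheads, and they are linked by a lactone bridge of two atoms, the carbonyl carbon C2 and the ring oxygen O4. A third link between the bridgeheads is the double bond C1-C9, and the remaining one is a pair of saturated ring carbons. The ring carbon bonded to C3 carries a chlorine atom and a formyl group, and the ring carbon bonded to C7 is a methylene group.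

The product side holds two molecules. The first, `O=[C:2]=[O:4]`, is carbon dioxide, made of the bridge: O4-C2 rises to a double bond. The second, `O=C[C@]1(Cl)[CH:3]=[CH:1][CH:9]=[CH:7]C1`, is a six-membered carbon ring with two carbon-carbon double bonds. C3-C1 rises to a double bond, C9-C7 rises to a double bond, and C1-C9 drops to a single bond. C3 and C7 are drawn as stereocentres in the reactant and as alkene carbons in the product ring.

The level is B3LYP-D3(BJ)/def2-SVP in the gas phase, for geometries and harmonic frequencies too; in this class one molecule becomes two; for both reaction energies the reactant side's energy is taken off the product side's: a difference between the separate, relaxed molecules of the two sides; 298.15 K, every species an ideal gas at 1 atm. A correction of -15.3 kcal/mol leads from this step's reaction energy of -7.2 kcal/mol in electronic energy to -22.5 kcal/mol in free energy. The entropy term alone comes to -13.0 kcal/mol: two molecules move and turn freely where one did, and what was vibration is now free motion; beside the entropy term stands -2.3 kcal/mol of zero-point energy and thermal enthalpy. Across all classes, over 8,144 computed steps in which one molecule becomes two (none larger than 24 non-hydrogen atoms), the corrections centre on a median of -15.1 kcal/mol, with four in five between -17.1 kcal/mol and -13.3 kcal/mol; for a step whose class is not counted, that gives: electronic reaction energy less 15.1 kcal/mol, margin 2.0 kcal/mol. That margin comes from the steps counted, most of which lose a small molecule, and does not hold for every class: many steps that split a molecule take off about 18 kcal/mol. The 384 steps counted for this class have their median correction at -15.2 kcal/mol, and four in five of the corrections lie between -15.6 kcal/mol and -14.8 kcal/mol; this step's own correction lies inside that range. Knowing the class sharpens the estimate: take 15.2 kcal/mol off the electronic reaction energy of a further step to reach the one in free energy, margin 0.4 kcal/mol (how far that range reaches from its median); both margins are on the correction between the two kinds of energy, neither on the level's own error. This step by the coarser rule: -22.3 kcal/mol, against -22.5 kcal/mol from the calculation, a gap of 0.2 kcal/mol, inside that rule's margin of 2.0 kcal/mol. With the class known, -7.2 kcal/mol less 15.2 kcal/mol comes to -22.4 kcal/mol, which leaves 0.1 kcal/mol to the computed -22.5 kcal/mol, inside the class's margin of 0.4 kcal/mol; on this step the class's rule is the closer of the two.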